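Reacting atoms and what sits on them, read off the drawing: `CCC[c:11]1[n:5][n:3][cH:9][n:4][n:2]1.CO[C:8]#[CH:10]>>CCC[C@:11]12[N:5]=[N:3][C@H:9]([N:4]=[N:2]1)[C:8](OC)=[CH:10]2`. The left molecule, `CCC[c:11]1[n:5][n:3][cH:9][n:4][n:2]1`, is a six-membered ring of two carbons and four nitrogens. C11 bears a propyl group and C9 a hydrogen; the two carbons are linked through N5-N3 on one side of the ring and N2-N4 on the other. The right molecule, `CO[C:8]#[CH:10]`, has C8-C10 as its triple bond, with a methoxy group on C8 through its oxygen and a hydrogen on C10. As drawn, from left to right, this step is a Diels-Alder reaction of an azine with an alkyne.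

Two bonds form. C11-C10 joins the propyl-bearing ring carbon to the hydrogen-bearing alkyne carbon, and C9-C8 joins the ring carbon with the hydrogen to the methoxy-bearing alkyne carbon. C8-C10 is a double bond in the product. C11-N2, C11-N5, N3-C9 and N4-C9 each drops to a single bond, and N2-N4 and N5-N3 each rises to a double bond. The product is bicyclic: C11 and C9 are bridgeheads joined by three two-atom bridges, with C10 now on C11 and C8 now on C9.

The two barriers are taken from the separated molecules; one level serves throughout, B3LYP-D3(BJ)/def2-SVP in the gas phase, for geometries and harmonic frequencies too; in this class two molecules meet at the saddle point. Vibrations keep half a quantum each even at absolute zero: the zero-point energy; its change on the way to the saddle point goes into the barrier. For this step the calculation gives 12.6 kcal/mol in electronic energy and 13.5 kcal/mol with zero-point energy: its correction is +0.9 kcal/mol. 182 steps counted for the class: a median correction of +1.1 kcal/mol, four in five between +0.8 kcal/mol and +1.5 kcal/mol; this step's correction lies inside that range. With only the electronic barrier of a further step in hand: add 1.1 kcal/mol, keep 0.4 kcal/mol as margin; at least four of five counted steps lay inside. Here: 12.6 kcal/mol plus 1.1 kcal/mol makes 13.7 kcal/mol, against 13.5 kcal/mol computed: 0.2 kcal/mol apart, inside the margin.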